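What sits on the reacting atoms? The diene `O=[N+]([O-])/[CH:1]=[CH:7]/[CH:9]=[CH2:5]` carries a nitro group on its terminal carbon C1, and its other terminus, C5, is a bare methylene end. Between them stand C7 and C9, each bearing one hydrogen. The alkene `N#C[C:3](C#N)=[CH2:4]` has two cyano groups on C3, and its other carbon, C4, is a methylene end as well.

Which bonds can form? Each diene terminus must bond to one alkene carbon, and there are two ways to pair them. The ortho path joins C5 to C4 and C1 to C3: `O=[N+]([O-])/[CH:1]=[CH:7]/[CH:9]=[CH2:5].N#C[C:3](C#N)=[CH2:4]>>N#C[C:3]1(C#N)[C@@H:1]([N+](=O)[O-])[CH:7]=[CH:9][CH2:5][CH2:4]1`. The meta path joins C5 to C3 and C1 to C4: `O=[N+]([O-])/[CH:1]=[CH:7]/[CH:9]=[CH2:5].N#C[C:3](C#N)=[CH2:4]>>N#C[C:3]1(C#N)[CH2:5][CH:9]=[CH:7][C@@H:1]([N+](=O)[O-])[CH2:4]1`. Two bonds form on each path, the C1-C7, C5-C9 and C3-C4 double bonds become single, and each product is a six-membered ring with a new double bond between C7 and C9. In the ortho product the carbon with the nitro group is bonded directly to the carbon with the two cyano groups. In the meta product C4 stands between them.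

What would one expect from the structures alone? The forecaster reasoned that the two new bonds would form very unequally. It reasoned that the choice would fall on the best single bond to form first. The forecaster thought that C3 would be the natural home for negative charge, and it mistook C4 for the nucleophilic end, though the cyano groups make C4 the electrophilic end. C5 was thought to be the most accessible carbon of the diene. The forecaster argued that a C5-C4 bond would build an anionic centre at C3. The leading bond of the meta path would have to be C5-C3 or C1-C4, and the forecaster judged that neither would be attractive. The forecaster expected that the ortho path would have the lower barrier, and that it would lie below the meta path by some margin.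

The setting, unless another is named: electronic energy, ωB97M-V/def2-TZVP//B3LYP-D3(BJ)/def2-SVP, the gas phase, with a barrier measured from the separated molecules. Concerning the order of the two barriers, the blind forecast that the ortho path would have the lower barrier does not hold: the barrier in electronic energy above the separated molecules at ωB97M-V/def2-TZVP//B3LYP-D3(BJ)/def2-SVP in the gas phase on the ortho path, 19.2 kcal/mol, is higher than that on the meta path, 16.9 kcal/mol. The blind forecast of 2.5 kcal/mol for the gap by which the ortho path would lie below the other, both barriers taken in electronic energy above the separated molecules at ωB97M-V/def2-TZVP//B3LYP-D3(BJ)/def2-SVP in the gas phase, came out 4.8 kcal/mol too large.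

How do the forming bonds stand at each transition state? On both paths the reacting atoms form a ring of six atoms there. By bond order is meant the Wiberg bond order in the IAO basis, at B3LYP-D3(BJ)/def2-SVP. The ortho structure has C5-C4 at 2.00 Å and C1-C3 at 2.68 Å at the ortho transition state. In terms of bond order, C5-C4 stands at 50% of its change in bond order, and C1-C3 stands at 18% of its change in bond order. C5-C4 is further along than C1-C3 at the ortho transition state.

And the meta path? Its saddle point has C5-C3 at 2.55 Å and C1-C4 at 2.02 Å at the meta transition state. Here C1-C4 stands at 48% of its change in bond order, and C5-C3 stands at 23% of its change in bond order. At the meta transition state, C1-C4 is further along than C5-C3.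

Where do these structures lie along their paths? The transition state is early in both paths.

What separates the two paths in energy? Set side by side, the barrier in electronic energy above the separated molecules at ωB97M-V/def2-TZVP//B3LYP-D3(BJ)/def2-SVP in the gas phase of the meta path lies 2.3 kcal/mol below that of the ortho path. The meta path is favoured over the ortho path, of the paths computed.

Now the two product rings. The reaction energy in electronic energy between the separate, relaxed molecules of the two sides at ωB97M-V/def2-TZVP//B3LYP-D3(BJ)/def2-SVP in the gas phase on the meta path, -44.8 kcal/mol, is lower than that on the ortho path, -41.5 kcal/mol.

How far does the gap hang on the method? The barrier in electronic energy above the separated molecules at B3LYP-D3(BJ)/def2-SVP in the gas phase on the ortho path, 11.5 kcal/mol, and that on the meta path, 10.5 kcal/mol, are about the same.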